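Three nitrogen atoms in a row form the reacting part of `CC(=O)[N-:1]/[N+:4](C)=[N:3]/C`. N1 at one end carries the acetyl group and the formal negative charge. N4 in the middle carries a methyl group and the formal positive charge. N3 at the other end carries a methyl group of its own and is joined to N4 by the double bond as drawn. The other molecule, `C[C:8]#[C:7]Br`, has a triple bond between C7, which bears the bromine atom, and C8, which bears a methyl group. Drawn in full, the step is `CC(=O)[N-:1]/[N+:4](C)=[N:3]/C.C[C:8]#[C:7]Br>>CC(=O)[N:1]1[N:4](C)[N:3](C)[C:8](C)=[C:7]1Br`.

As drawn, from left to right, this step is a 1,3-dipolar cycloaddition of an azimine to an alkyne.

The drawing fixes which atom goes to which. N1 bonds to C7, the carbon with the bromine, and N3 bonds to C8, the carbon with the methyl group. Two bonds form, N3-C8 and N1-C7, and they close a ring of five atoms: N1, N4, N3, C8 and C7. N3-N4 drops to a single bond. C8-C7, a triple bond as drawn, drops to a double bond. The formal charges on N1 and N4 are gone in the drawn product, `CC(=O)[N:1]1[C:7](Br)=[C:8](C)[N:3](C)[N:4]1C`. Every ring atom there carries a group: the acetyl group on N1, a methyl group on each of N4, N3 and C8, and the bromine atom on C7. The bromine-bearing C7 stands next to the acetyl-bearing N1, and C8 stands next to N3.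

Two conventions apply along the path. Barriers are counted from the complex of the two partners; unless something else is named they are given in electronic energy, in the gas phase, at B3LYP-D3(BJ)/def2-SVP. Bond orders are Wiberg bond orders in the IAO basis and charges are IAO charges.

The atoms to look at are N3 with C8 and N1 with C7. 1% into the stretch of the path in which the bonds change, the electronic energy at B3LYP-D3(BJ)/def2-SVP in the gas phase stands at 10.7 kcal/mol above the complex of the two partners; N3-C8 is 2.62 Å long (bond order 0.06), N1-C7 is 2.66 Å long (0.05).

How high does the path go? The calculation gives a barrier in electronic energy above the complex of the two partners at B3LYP-D3(BJ)/def2-SVP in the gas phase that comes to 17.7 kcal/mol. Beside it stands a barrier in electronic energy above the complex of the two partners at ωB97M-V/def2-TZVP//B3LYP-D3(BJ)/def2-SVP in the gas phase that comes to 20.6 kcal/mol.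

Where does the transition state lie? The transition state lies at 40% of the stretch of the path in which the bonds change, and judged by how far the bond changes have come, the transition state is early.

How many stages does the path have? Along the path the bonds change in one stage.

Do N3-C8 and N1-C7 change together, or one after the other? Along the path N3-C8 and N1-C7 change together. N3-C8 reaches half of its change at 58% of the stretch of the path in which the bonds change, and N1-C7 reaches half of its change at 60% of that stretch.

The bonds to look at beyond the saddle point are again N3-C8 and N1-C7. 96% into the stretch of the path in which the bonds change, the electronic energy at B3LYP-D3(BJ)/def2-SVP in the gas phase stands at 26.2 kcal/mol below the complex of the two partners; N3-C8 is 1.52 Å long (bond order 1.02), N1-C7 is 1.60 Å long (0.90). The point at 96% of that stretch is not the path's end: its energy stands 28.9 kcal/mol above the minimum at the product end of the path. The whole step has a reaction energy in electronic energy between the minima at the two ends of the path at B3LYP-D3(BJ)/def2-SVP in the gas phase that comes to -55.1 kcal/mol.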